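`C[Si](C)(C)C/[N:8]=[CH:7]/[CH:1]=[CH:3]\[O:6][C:4](C)=O>>C[Si](C)(C)C[N:8]([C:4](C)=O)/[CH:7]=[CH:1]\[CH:3]=[O:6]`

`C[C:4](=O)[O:6]/[CH:3]=[CH:1]\[CH:7]=[N:8]\Cc1ccccc1>>C[C:4](=O)[N:8](Cc1ccccc1)/[CH:7]=[CH:1]\[CH:3]=[O:6]`

The pair shown is made of two reactions of a single class: from left to right as drawn, a 1,5-shift of an acyl group from oxygen to nitrogen each time.

The two reactions differ in one group: the substituent on N8 is (trimethylsilyl)methyl in the (trimethylsilyl)methyl member and benzyl in the benzyl member. On the left-hand side of each reaction stands an open chain running N8, C7, C1, C3, O6, with N8 an imine nitrogen and O6 an ester oxygen that bears an acetyl group through its carbonyl carbon C4. On the right-hand side the chain ends in an aldehyde at C3, and N8 is the nitrogen of an amide whose carbonyl carbon is C4. The N8-C4 bond is new on the right-hand side, and the O6-C4 bond is gone. Within the chain, C7-C1 rises to a double bond, as does C3-O6, and N8-C7 drops to a single bond, as does C1-C3. The changed group sits directly on N8, an atom whose bonds change, on both sides, and it is attached there through a methylene carbon in each member. On the left-hand side four atoms, C7, C1, C3 and O6, separate that nitrogen from C4. On the right-hand side the group shares N8 with C4 and C7.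

For both members the reaction energy is taken between the reactant and the product, each at its lowest located minimum, right-hand side less left-hand side; what is compared throughout is the electronic reaction energy in the gas phase; at neither level is a structure relaxed again: reactants and products stand as optimised at B3LYP-D3(BJ)/def2-SVP; reaction energies are ranked with their signs, the more negative being the lower, and not ranked at 1.0 kcal/mol or less apart.

At B3LYP/def2-SVP the reaction energy of the (trimethylsilyl)methyl member is -7.2 kcal/mol and that of the benzyl member -2.1 kcal/mol; the difference comes to 5.1 kcal/mol, and the lower value belongs to the (trimethylsilyl)methyl member.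

The (trimethylsilyl)methyl member's reaction energy at B3LYP-D3(BJ)/def2-SVP amounts to -8.6 kcal/mol, the benzyl member's to -8.5 kcal/mol; with a difference of 0.1 kcal/mol no lower member is named.

Run the benzyl member's reaction forwards and the (trimethylsilyl)methyl member's backwards, on paper: the energy of that exchange is the benzyl member's reaction energy less the (trimethylsilyl)methyl member's.

From B3LYP/def2-SVP to B3LYP-D3(BJ)/def2-SVP, -1.4 kcal/mol is the shift of the (trimethylsilyl)methyl member's reaction energy and -6.4 kcal/mol that of the benzyl member's; the difference reads +5.1 kcal/mol at B3LYP/def2-SVP and +0.1 kcal/mol at B3LYP-D3(BJ)/def2-SVP and so changes by 5.0 kcal/mol.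

For this class the count runs over 170 pairs, which draw on 149 reactions: a reaction energy shifts by 2.9 kcal/mol in the median, a difference by 0.6 kcal/mol (sizes only); eight in ten differences change by 2.2 kcal/mol at most; of 112 pairs with a lower member at B3LYP/def2-SVP, that member is still the lower at B3LYP-D3(BJ)/def2-SVP in 101, the other one in none, and the call is too close in 11; that count includes this pair.

If a further pair from the class is to be judged, carry the difference at B3LYP/def2-SVP over unchanged; eight times out of ten the difference at B3LYP-D3(BJ)/def2-SVP lies within 2.2 kcal/mol of that; in 101 of the 112 ranked pairs the lower member stays the same; for a single reaction energy the median shift is 2.9 kcal/mol, two times the difference's 0.6 kcal/mol or more; the accuracy of either level is not what these counts test.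

The rule, applied to this pair, misses by 5.0 kcal/mol, outside the 2.2 kcal/mol allowed; at B3LYP/def2-SVP the lower reaction energy belongs to the (trimethylsilyl)methyl member; at B3LYP-D3(BJ)/def2-SVP the call is too close.

How often such an estimate holds was counted on some computed cases of the class; for further cases it may hold less often.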